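The step as drawn is `C[N+:7](=[CH2:10])[C-:5](CC#N)[CH:8]=[C:6](C)[CH3:9]>>C[N:7]([CH3:10])/[C:5](CC#N)=[CH:8]\[C:6](C)=[CH2:9]`. On the left, N7 bears a formal positive charge, carries a methyl group and is doubly bonded to the methylene carbon C10. Its other neighbour, C5, bears the formal negative charge and carries a cyanomethyl group. C5 is also joined to C8, and C8 is doubly bonded to C6. On C6 stand two methyl groups, one of which is built on C9, and H9 is one of the hydrogens of C9. Reading across to the right, H9-C9 breaks and H9-C10 forms, so C10 ends up as a methyl carbon on a neutral nitrogen. C9-C6 rises to a double bond, and so does C8-C5. C6-C8 drops to a single bond, and N7-C10 drops to a single bond.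

The step drawn here, read from left to right, is a [1,6] shift of hydrogen from a methyl group, cis to the dipole on the far carbon of the vinyl group, to the methylene end of a vinyl azomethine ylide, giving an N-methyl-1-aminodiene.

How high is the saddle point between these two structures? Does its height come out as one number or as several, and from which minimum is it counted? For what comes next, unless something else is named, an energy here is an electronic energy at ωB97M-V/def2-TZVP on geometries from B3LYP-D3(BJ)/def2-SVP in the gas phase and a barrier is counted from the reactant at its lowest located minimum. On that footing the shift of H9 has a barrier of 9.9 kcal/mol in electronic energy above the reactant at its lowest located minimum at ωB97M-V/def2-TZVP//B3LYP-D3(BJ)/def2-SVP in the gas phase.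

The next term to bring in is zero-point energy, the vibrational energy that a molecule keeps even at absolute zero. With that term the saddle point carries a barrier of 7.7 kcal/mol in electronic energy with zero-point energy above the reactant at its lowest located minimum at ωB97M-V/def2-TZVP//B3LYP-D3(BJ)/def2-SVP in the gas phase. For the correction alone, going from electronic energy to electronic energy with zero-point energy at B3LYP-D3(BJ)/def2-SVP in the gas phase lowers the barrier, counted from the reactant at its lowest located minimum, by 2.2 kcal/mol. The enthalpy scale shows a barrier of 7.1 kcal/mol in enthalpy above the reactant at its lowest located minimum at ωB97M-V/def2-TZVP//B3LYP-D3(BJ)/def2-SVP in the gas phase. As a correction of its own, going from electronic energy to enthalpy at B3LYP-D3(BJ)/def2-SVP in the gas phase lowers the barrier, counted from the reactant at its lowest located minimum, by 2.8 kcal/mol. Free energy comes next, with a barrier of 8.1 kcal/mol in free energy (harmonic, 1 atm) above the reactant at its lowest located minimum at ωB97M-V/def2-TZVP//B3LYP-D3(BJ)/def2-SVP in the gas phase. Another treatment of the low modes brings a barrier of 8.1 kcal/mol in free energy (low modes after Grimme, 1 atm) above the reactant at its lowest located minimum at ωB97M-V/def2-TZVP//B3LYP-D3(BJ)/def2-SVP in the gas phase. A change of standard state brings a barrier of 8.1 kcal/mol in free energy (harmonic, 1 M) above the reactant at its lowest located minimum at ωB97M-V/def2-TZVP//B3LYP-D3(BJ)/def2-SVP in the gas phase. The same change with the other treatment of the low modes brings a barrier of 8.1 kcal/mol in free energy (low modes after Grimme, 1 M) above the reactant at its lowest located minimum at ωB97M-V/def2-TZVP//B3LYP-D3(BJ)/def2-SVP in the gas phase.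

There remains the starting point of the count. Every barrier so far stands on the reactant at its lowest located minimum. The minimum at the reactant end of the path is a starting point of its own, and from there the calculation places the saddle point at a barrier of 6.8 kcal/mol in electronic energy above the minimum at the reactant end of the path at ωB97M-V/def2-TZVP//B3LYP-D3(BJ)/def2-SVP in the gas phase.

The path ends at the aminodiene on the right. The step has a -26.3 kcal/mol reaction energy in electronic energy between the minima at the two ends of the path at ωB97M-V/def2-TZVP//B3LYP-D3(BJ)/def2-SVP in the gas phase. It also has a -21.9 kcal/mol reaction energy in electronic energy between the minima at the two ends of the path at B3LYP-D3(BJ)/def2-SVP in the gas phase.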